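The structures of `N#CC[N:2]=[N+:9]=[N-:7].Clc1cccc(C[C:1]#[CH:8])c1>>N#CC[n:2]1[n:9][n:7][cH:8][c:1]1Cc1cccc(Cl)c1` put a cyanomethyl group on N2 of the azide and a meta-chlorobenzyl group on C1 of the alkyne, while N7 is the terminal azide nitrogen and C8 the terminal alkyne carbon. Two bonds form, N2-C1 and N7-C8, and a ring of five atoms closes in the product, so the cyanomethyl and benzyl groups stand on neighbouring ring atoms. As drawn, from left to right, this step is a 1,3-dipolar cycloaddition of an azide to an alkyne.

The forecaster judged that the cyano group would help the azide accept electron density from the alkyne. The alkyne was thought to be essentially unactivated, with the remote chlorine having little electronic influence. The forecaster reasoned that neither partner was strongly polarized. It expected an uncatalyzed barrier of the usual kind. It reasoned that the cyanomethyl arm on N2 and the chlorobenzyl group on C1 would come close in this approach and push that barrier upward. For the overall step, the forecaster reasoned that two pi bonds would be traded for two sigma bonds in a stabilized ring, and that the adjacent groups would temper this gain slightly.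

Unless something else is named, barriers are counted from the separated molecules and given in electronic energy, in the gas phase, at ωB97M-V/def2-TZVP//B3LYP-D3(BJ)/def2-SVP. For the saddle point of this step, the calculation gives a barrier of 16.1 kcal/mol at ωB97M-V/def2-TZVP//B3LYP-D3(BJ)/def2-SVP in the gas phase, in electronic energy, above the separated molecules. The blind forecast of 26.5 kcal/mol for the barrier in electronic energy above the separated molecules at ωB97M-V/def2-TZVP//B3LYP-D3(BJ)/def2-SVP in the gas phase was 10.4 kcal/mol too high.

The next kind of energy brings a barrier of 16.9 kcal/mol at ωB97M-V/def2-TZVP//B3LYP-D3(BJ)/def2-SVP in the gas phase, in electronic energy with zero-point energy, above the separated molecules. Enthalpy comes next, with a barrier of 16.5 kcal/mol at ωB97M-V/def2-TZVP//B3LYP-D3(BJ)/def2-SVP in the gas phase, in enthalpy, above the separated molecules. The step to free energy yields a barrier of 29.2 kcal/mol at ωB97M-V/def2-TZVP//B3LYP-D3(BJ)/def2-SVP in the gas phase, in free energy (harmonic, 1 atm), above the separated molecules. The treatment of the low modes then gives a barrier of 30.7 kcal/mol at ωB97M-V/def2-TZVP//B3LYP-D3(BJ)/def2-SVP in the gas phase, in free energy (low modes after Grimme, 1 atm), above the separated molecules. A standard state is the reference at which a free energy is quoted: a molar concentration for dissolved species, a pressure for a gas. On the molar standard state, the harmonic treatment gives a barrier of 27.3 kcal/mol at ωB97M-V/def2-TZVP//B3LYP-D3(BJ)/def2-SVP in the gas phase, in free energy (harmonic, 1 M), above the separated molecules. The same standard state with the low-mode treatment gives a barrier of 28.8 kcal/mol at ωB97M-V/def2-TZVP//B3LYP-D3(BJ)/def2-SVP in the gas phase, in free energy (low modes after Grimme, 1 M), above the separated molecules.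

The count can also start from the complex that the two molecules form at the reactant end of the path. From that zero, the calculation places a barrier of 24.0 kcal/mol at ωB97M-V/def2-TZVP//B3LYP-D3(BJ)/def2-SVP in the gas phase, in electronic energy, above the complex of the two partners. In free energy, the same zero yields a barrier of 24.5 kcal/mol at ωB97M-V/def2-TZVP//B3LYP-D3(BJ)/def2-SVP in the gas phase, in free energy (low modes after Grimme, 1 M), above the complex of the two partners.

The path leads on to the product. The step has a reaction energy of -69.1 kcal/mol at ωB97M-V/def2-TZVP//B3LYP-D3(BJ)/def2-SVP in the gas phase, in electronic energy, between the minima at the two ends of the path. The geometry level gives a reaction energy of -68.3 kcal/mol at B3LYP-D3(BJ)/def2-SVP in the gas phase, in electronic energy, between the minima at the two ends of the path. The two sides show a reaction energy of -77.0 kcal/mol at ωB97M-V/def2-TZVP//B3LYP-D3(BJ)/def2-SVP in the gas phase, in electronic energy, between the separate, relaxed molecules of the two sides. The blind forecast of -61.0 kcal/mol for the reaction energy in electronic energy between the separate, relaxed molecules of the two sides at ωB97M-V/def2-TZVP//B3LYP-D3(BJ)/def2-SVP in the gas phase was 16.0 kcal/mol too high.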